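`C[C:3](C)([OH:4])[C:5]1(C)C[O:9]1`

What does this step do to its two oxygen atoms, and how high is its barrier?

Start from the drawing, and look at what sits on the two carbons that react, C3 and C5: `C[C:3](C)([OH:4])[C:5]1(C)C[O:9]1>>C[C:3]1(C)[O:9]C[C:5]1(C)[OH:4]`. Two carbon-oxygen bonds form and two carbon-oxygen bonds break: this pattern the step shares with the other members of its class, steps that start from one molecule, all from two public data sets, all recomputed at one level. Of a structure only the changing bonds, and which of them have an atom in common, decide on membership; 9 non-hydrogen atoms is the largest member's size.

The reactant is an epoxide: C5 belongs to a three-membered ring with O9 and a methylene carbon, and it carries one methyl group. Its neighbour C3 is a tertiary alcohol carbon, with two methyl groups and the hydroxyl oxygen O4. Four atoms carry all the changes: C3, C5, O4 and O9. Each oxygen leaves the carbon it starts on and takes up a bond to the other one. At C5, the bond C5-O9 breaks, which opens the three-membered ring, and the new bond C5-O4 forms. At C3, the bond C3-O4 breaks, and the new bond C3-O9 forms. What is new in the product is a four-membered ring, an oxetane, made up of C3, O9, the methylene carbon and C5. C5 now bears the hydroxyl group, and C3 now bears the ring oxygen O9.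

In this class one molecule passes through the saddle point; its barriers here are measured from the minimum at the reactant end of the path, at B3LYP-D3(BJ)/def2-SVP, gas phase, on that level's own geometries and harmonic frequencies. A barrier with zero-point energy is the electronic barrier plus the change in the energy that vibrations retain at absolute zero. This step's barrier is 69.6 kcal/mol in electronic energy and 66.7 kcal/mol with zero-point energy: a correction of -2.9 kcal/mol. The class is counted over 127 steps: their median correction is -3.4 kcal/mol, and four in five of them fall between -4.2 kcal/mol and -2.8 kcal/mol; the step told here lies inside that range. An estimate for a further step of the class: its electronic barrier with 3.4 kcal/mol taken off, give or take 0.8 kcal/mol; at least four counted steps in five bear that out. Applied here the rule yields 66.2 kcal/mol, the calculation 66.7 kcal/mol; that leaves 0.5 kcal/mol, which is inside the margin.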